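Student: For the step `C[C@@H:9]1[O:2][CH:6]=[C:7]1OC(F)(F)F>>C/[CH:9]=[C:7](\OC(F)(F)F)[CH:6]=[O:2]`, what is the barrier, and how much does it depend on the kind of calculation?

Tutor: One bond has to break, O2-C9, and three others have to change their order: O2-C6, C7-C9 and C6-C7. As drawn, from left to right, this step is a four-electron ring opening of a 2H-oxete.

Look at the reactant, `C[C@@H:9]1[O:2][CH:6]=[C:7]1OC(F)(F)F`. It holds a four-membered ring of O2, C6, C7 and C9, and O2 is the one heteroatom in that ring. C9 is the saturated ring carbon: it bears a methyl group and a hydrogen, it is bonded to O2 and to C7, and it is a stereocentre. C6 bears a hydrogen and is bonded to O2, and the ring's double bond joins it to C7. C7 bears the trifluoromethoxy group, whose oxygen stands outside the ring and is bonded to C7 on both sides of the arrow.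

Now the product, `C/[CH:9]=[C:7](\OC(F)(F)F)[CH:6]=[O:2]`, an open chain. O2-C9 breaks, and the ring is gone. O2-C6 rises to a double bond, and C6 is now an aldehyde carbon that still bears its hydrogen. C6-C7 drops to a single bond. C7-C9 rises to a double bond, which bears the trifluoromethoxy group and the aldehyde group at C7, and the methyl group and a hydrogen at C9. C9 is a stereocentre no longer. As drawn, the methyl group and the trifluoromethoxy group stand on the same side of C7-C9.

Both barriers are electronic energies in the gas phase, counted from the reactant at its lowest located minimum, on geometries from B3LYP-D3(BJ)/def2-SVP. Between B3LYP/def2-SVP and B3LYP-D3(BJ)/def2-SVP this step's barrier moves by -0.1 kcal/mol: from 22.7 kcal/mol to 22.6 kcal/mol. The class's own record, 206 steps computed alike: a median move of -0.5 kcal/mol, eight of ten from -0.9 kcal/mol to 0.0 kcal/mol: this step lies inside that span. A small median move, -0.5 kcal/mol: on a next step of this class computed alike allow for 0.5 kcal/mol around the barrier at B3LYP/def2-SVP with the median added: so near the sum came to the barrier at B3LYP-D3(BJ)/def2-SVP in eight of ten or more of these steps. This step's own sum, 22.2 kcal/mol, misses its barrier at B3LYP-D3(BJ)/def2-SVP by 0.4 kcal/mol: within the allowance.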